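The forecaster could see the drawn structures and the list of bonds that change, along with the level and the medium; it could see no number from the calculation. Nothing in a drawing gives a height or a distance, so those two things had to come from reasoning alone. The reaction as drawn is `[O:4]=[CH2:2].C[NH:6][C:9](N)(O)[OH:8]>>N[C:9](O)=[O:8].C[NH:6][O:4][CH3:2]`. Partner A is `C[NH:6][C:9](N)(O)[OH:8]`, which bears H8, N6, O8 and C9, and partner B is `[CH2:2]=[O:4]`, which bears C2 and O4.

Read the drawing atom by atom, as one reads any scheme. C9 starts as a carbon with four single bonds to heteroatoms: N6, O8, the nitrogen of an amino group and the oxygen of a second hydroxyl group. N6 carries a methyl group and one hydrogen. In partner B, C2 and O4 are joined by a double bond. On the product side C9 keeps its amino group and its other hydroxyl group, and O8 is now its carbonyl oxygen. N6 is now joined to O4, and C2 has become a methyl group on that oxygen. The hydroxyl group at O8 gives up H8, and that same hydrogen ends up on C2. C2-H8 forms, N6-O4 forms, H8-O8 breaks, N6-C9 breaks, C9-O8 rises to a double bond and C2-O4 drops to a single bond. The ring of the transition state holds six atoms: H8, O8, C9, N6, O4 and C2.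

The forecaster reasoned that the hydrogen going to carbon was the weak point of the step. It argued that a hydrogen placed on a carbonyl carbon would have to behave as a hydride. The forecaster judged that four bond changes at once through a six-membered ring should be expensive in electronic energy. It expected the two hydroxyl groups and the amino group on C9 to make that carbon eager to expel the nitrogen. The forecaster concluded that N6-C9 should already be long and weak in the reactant and should be stretched out at the saddle point. It pictured H8 partly moved across from O8 to C2. The forecaster expected a saddle point about midway between reactant and product.

Now the calculation. Barriers are counted from the separated molecules; unless something else is named they are given in electronic energy, in the gas phase, at ωB97M-V/def2-TZVP//B3LYP-D3(BJ)/def2-SVP. Between the two sides of the equation stands a 10.5 kcal/mol reaction energy in electronic energy between the separate, relaxed molecules of the two sides at ωB97M-V/def2-TZVP//B3LYP-D3(BJ)/def2-SVP in the gas phase. The climb comes out as a barrier in electronic energy above the separated molecules at ωB97M-V/def2-TZVP//B3LYP-D3(BJ)/def2-SVP in the gas phase that comes to 76.9 kcal/mol. The blind forecast of 45.0 kcal/mol for the barrier in electronic energy above the separated molecules at ωB97M-V/def2-TZVP//B3LYP-D3(BJ)/def2-SVP in the gas phase lies 31.9 kcal/mol under the calculated value.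

Next come the frontier orbitals of the two partners. The calculation places the HOMO of partner A at -6.3 eV at B3LYP-D3(BJ)/def2-SVP and the LUMO of partner B at -1.3 eV at B3LYP-D3(BJ)/def2-SVP. The gap from the HOMO of partner B to the LUMO of partner A at B3LYP-D3(BJ)/def2-SVP, 8.6 eV, is larger than the gap from the HOMO of partner A to the LUMO of partner B at B3LYP-D3(BJ)/def2-SVP, 5.0 eV.

Where the charge goes needs one more convention: the charges are IAO charges and the bond orders are of Wiberg's kind, in the IAO basis, at B3LYP-D3(BJ)/def2-SVP. Partner A has given up 0.28 e of charge at the transition state, and partner B has taken up 0.28 e of charge at the transition state. The nitrogen of partner A carries a charge of -0.41 e on N6 at the reactant end of the path and then a charge of -0.11 e on N6 at the transition state. The carbon of partner B carries a charge of 0.14 e on C2 at the reactant end of the path and then a charge of -0.21 e on C2 at the transition state.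

Then the geometry, beginning with the moving hydrogen. The path opens with H8-O8 measuring 0.97 Å at the reactant end of the path and goes on to H8-O8 measuring 1.41 Å at the transition state. The forecast of 1.25 Å for H8-O8 is 0.16 Å shorter than the calculated value. The carbon end of the same move has C2-H8 measuring 1.23 Å and finishes with C2-H8 measuring 1.10 Å at the product end of the path.

Across the ring lies the bond from nitrogen to the central carbon of partner A. That partner starts with N6-C9 measuring 1.43 Å at the reactant end of the path and then shows N6-C9 measuring 1.56 Å at the transition state. The forecast of 2.00 Å for N6-C9 is 0.44 Å longer than the calculated value. In the reactant, too, N6-C9 is shorter than the forecaster expected: it does not start out as a long bond. The new link from nitrogen to oxygen shows N6-O4 measuring 1.80 Å and ends with N6-O4 measuring 1.42 Å at the product end of the path.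

The two ring bonds that change order are C9-O8 with a bond order of 1.20 at the transition state and C2-O4 with a bond order of 1.21. The bond order of N6-C9 at the transition state, 0.78, is larger than that of H8-O8, 0.28. The bond order of C2-H8 at the transition state, 0.59, and that of N6-O4, 0.58, are about the same.

How far has each bond come? H8-O8 has covered 67% of the way to its product bond order at the transition state, and C2-H8 has covered 63% of the way to its product bond order. N6-O4 has covered 59% of the way to its product bond order, and N6-C9 has covered 24% of the way to its product bond order. Along the path N6-O4 changes before N6-C9. Seen whole, the path has a single stage. On average the four forming and breaking bonds stand at 53% of their change in bond order at the transition state. The blind forecast that the transition state would be central holds: the saddle point is central.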